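What can be read off the drawing before anything is computed? The two partners are `CC[C:5]#[N+:6][CH2-:7]` and `FC(F)(F)[C:9]1=[CH:1]CCC1`. On the open-chain molecule, C5 carries an ethyl group and is bonded to N6, and N6 is bonded to C7, a methylene end with two hydrogens. The other molecule is a five-membered ring with one double bond. That double bond joins C9 and C1. C9 carries the trifluoromethyl group, and C1 carries one hydrogen. The two ends of the open-chain molecule can meet the two alkene carbons in two ways.

Which bonds must form in each case? One path, the trifluoromethyl-bearing carbon at substituted carbon path, joins the trifluoromethyl-bearing C9 to C5, the carbon with the ethyl group, and joins C1 to C7: `CC[C:5]#[N+:6][CH2-:7].FC(F)(F)[C:9]1=[CH:1]CCC1>>CC[C:5]1=[N:6][CH2:7][C@H:1]2CCC[C@@:9]12C(F)(F)F`. The other, the trifluoromethyl-bearing carbon at unsubstituted carbon path, joins C9 to the methylene end C7 and joins C1 to C5: `CC[C:5]#[N+:6][CH2-:7].FC(F)(F)[C:9]1=[CH:1]CCC1>>CC[C:5]1=[N:6][CH2:7][C@@:9]2(C(F)(F)F)CCC[C@@H:1]12`. On each path two bonds form, C5-N6 drops from a triple to a double bond, and C9-C1 drops to a single bond. Each product as drawn holds a new five-membered ring, fused to the old one.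

What would a reader of the structures alone expect? The forecaster reasoned, probably mistakenly, that C7 would be the nucleophilic end of the dipole and that C5 would be the electrophilic one (in a simple nitrile ylide the nucleophilic end is usually the nitrile carbon, here C5). It argued that the trifluoromethyl group would pull density from C9 and leave C1 as the carbon most willing to accept a nucleophile. On the forecaster's premises, C7 should then seek C1, and C5 should seek C9. The forecaster thought that the ethyl group on C5 would work against this pairing, but it judged that the electronic match would outweigh that cost. The forecaster expected that the path forming C5-C9 and C7-C1 would have the lower barrier.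

Unless the sentence names something else, read every energy as electronic energy at ωB97M-V/def2-TZVP on geometries from B3LYP-D3(BJ)/def2-SVP in the gas phase and every barrier as measured from the separated molecules. On the barriers: the blind forecast that the trifluoromethyl-bearing carbon at substituted carbon path would have the lower barrier does not hold: the barrier in electronic energy above the separated molecules at ωB97M-V/def2-TZVP//B3LYP-D3(BJ)/def2-SVP in the gas phase on the trifluoromethyl-bearing carbon at unsubstituted carbon path, 2.5 kcal/mol, and that on the trifluoromethyl-bearing carbon at substituted carbon path, 2.2 kcal/mol, are about the same.

That leaves the saddle points themselves. How much of each new bond exists there, and do the two bonds of a path keep pace? Bond orders are Wiberg bond orders in the IAO basis, at B3LYP-D3(BJ)/def2-SVP.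

Take the path that joins C5 to C9. There C5-C9 at the transition state of the trifluoromethyl-bearing carbon at substituted carbon path, 2.47 Å, is shorter than C7-C1, 2.54 Å. In bond order, C5-C9 has covered 19% of the way to its product bond order at the transition state of the trifluoromethyl-bearing carbon at substituted carbon path, and C7-C1 has covered 22% of the way to its product bond order. Is that gap in length a gap in progress as well? At the transition state of the trifluoromethyl-bearing carbon at substituted carbon path, C7-C1 and C5-C9 are about equally far along.

Now take the path that joins C5 to C1, where C7-C9 at the transition state of the trifluoromethyl-bearing carbon at unsubstituted carbon path, 2.63 Å, is longer than C5-C1, 2.40 Å. Its two bonds have progress values of their own: C5-C1 has covered 23% of the way to its product bond order at the transition state of the trifluoromethyl-bearing carbon at unsubstituted carbon path, and C7-C9 has covered 18% of the way to its product bond order. Where do these saddle points stand along their paths? The transition state is early in both paths.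

With the geometries in hand, the sceptic returns to the energies. How wide is the gap between the two barriers? The barrier in electronic energy above the separated molecules at ωB97M-V/def2-TZVP//B3LYP-D3(BJ)/def2-SVP in the gas phase of the trifluoromethyl-bearing carbon at substituted carbon path and that of the trifluoromethyl-bearing carbon at unsubstituted carbon path lie 0.3 kcal/mol apart, which counts as about the same. Can one path be named on that gap? The trifluoromethyl-bearing carbon at substituted carbon path and the trifluoromethyl-bearing carbon at unsubstituted carbon path lie too close to name a winner.

A single pair of barriers deserves a second look, and another pair stands beside it: the barrier in electronic energy above the separated molecules at B3LYP-D3(BJ)/def2-SVP in the gas phase on the trifluoromethyl-bearing carbon at unsubstituted carbon path, -1.0 kcal/mol, and that on the trifluoromethyl-bearing carbon at substituted carbon path, -1.6 kcal/mol, are about the same. Then there are the products, and for them the reaction energy in electronic energy between the separate, relaxed molecules of the two sides at ωB97M-V/def2-TZVP//B3LYP-D3(BJ)/def2-SVP in the gas phase on the trifluoromethyl-bearing carbon at substituted carbon path, -80.7 kcal/mol, is higher than that on the trifluoromethyl-bearing carbon at unsubstituted carbon path, -82.1 kcal/mol.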